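Question: for the reaction `CC/[C:9](C)=[S+:8]/[O-:5].COC(=O)[CH:2]=[CH2:4]>>CC[C@@:9]1(C)[S:8][O:5][CH2:4][C@H:2]1C(=O)OC`, which bonds change, where does the transition state lie, and how high is the barrier?

At the reactant end of the path, two molecules stand as drawn, with no bond between them. One is `CC/[C:9](C)=[S+:8]/[O-:5]`. Its C9 carries a methyl group and an ethyl group and is double-bonded to S8. S8 bears the formal positive charge and is singly bonded to O5, which bears the formal negative charge. The other molecule is `COC(=O)[CH:2]=[CH2:4]`. Its C2 carries the ester group and is double-bonded to C4, a methylene end.

As drawn, from left to right, this step is a 1,3-dipolar cycloaddition of a sulfine (a thiocarbonyl oxide) to an alkene.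

The product side is `CC[C@@:9]1(C)[S:8][O:5][CH2:4][C@H:2]1C(=O)OC`, a five-membered ring. Going round it, C9 is bonded to S8, S8 to O5, O5 to C4, C4 to C2 and C2 back to C9. S8 and O5 carry no formal charge there. C9 keeps its methyl and ethyl groups, C2 keeps the ester group, and C4 is a methylene group in the ring. Reading the two sides against each other, two bonds form: C9-C2 and O5-C4. C9-S8 drops to a single bond, and C2-C4 drops to a single bond. S8-O5 is drawn single on both sides.

Two conventions are needed to follow these bonds along the path. Here energies are given in electronic energy at B3LYP-D3(BJ)/def2-SVP in the gas phase, unless something else is named, and a barrier is counted from the complex of the two partners. Also, by bond order is meant the Wiberg bond order in the IAO basis, by charge the IAO charge.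

The transition state is endo, with the ester carbonyl group s-trans to the reacting C2-C4 double bond, and the reacting atoms form a ring of five atoms there. Where does it lie? The transition state comes at 47% of the stretch of the path in which the bonds change. Judged by how far the bond changes have come, the transition state is early. The atoms to look at there are C9 with C2 and O5 with C4: at 47% of the stretch of the path in which the bonds change the electronic energy at B3LYP-D3(BJ)/def2-SVP in the gas phase is 15.8 kcal/mol above the complex of the two partners, with C9-C2 at 2.40 Å (bond order 0.30), O5-C4 at 1.91 Å (0.48).

How high is the barrier? The calculation gives a barrier of 15.8 kcal/mol in electronic energy above the complex of the two partners at B3LYP-D3(BJ)/def2-SVP in the gas phase. Beside it stands a barrier of 23.8 kcal/mol in electronic energy above the complex of the two partners at ωB97M-V/def2-TZVP//B3LYP-D3(BJ)/def2-SVP in the gas phase.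

Where on the stretch does each new bond reach half of its change? C9-C2 reaches half of its change at 61% of the stretch of the path in which the bonds change, and O5-C4 reaches half of its change at 48% of that stretch.

How many stages does the path have? The path has a single stage.

Then C9-C2 and O5-C4 are the bonds to read once again: at 99% of the stretch of the path in which the bonds change the electronic energy at B3LYP-D3(BJ)/def2-SVP in the gas phase is 16.3 kcal/mol below the complex of the two partners, with C9-C2 at 1.74 Å (bond order 0.88), O5-C4 at 1.44 Å (0.95). At 99% of that stretch the path is not yet at its end: the energy there lies 11.0 kcal/mol above the minimum at the product end of the path. The calculation finds a reaction energy of -27.3 kcal/mol in electronic energy between the minima at the two ends of the path at B3LYP-D3(BJ)/def2-SVP in the gas phase. Oxidised sulfur needs a larger basis than def2-SVP. This step's reaction energy is better taken from ωB97M-V/def2-TZVP, which on the same geometries gives -23.2 kcal/mol.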